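Which bonds have to be made and broken in `C/[CH:3]=[C:6](/C)[CH:2](O)[OH:7]>>C[CH:3]([OH:7])/[C:6](C)=[CH:2]/O`? C3-O7 has to be made, and C2-O7 has to be broken. A carbon-oxygen bond forms, a carbon-oxygen bond breaks, a carbon-carbon single bond becomes a double bond and a carbon-carbon double bond becomes a single bond: this step and the other members of its class, steps that start from one molecule, taken from two public data sets and computed anew, share this pattern of bonds. Membership goes by the changing bonds and by which of them share an atom, not by what else the molecule bears; the largest member has 10 non-hydrogen atoms.

What is the starting molecule? It is an open chain of one molecule, with a carbon-carbon double bond between C3 and C6 and a geminal diol carbon at C2. C3 bears a methyl group and a hydrogen. C6 bears a methyl group and is joined to C2 by a single bond, so it stands between the two carbons that exchange O7. C2 bears a hydrogen and two hydroxyl groups, and O7 is the oxygen of one of them. Neither side of the step carries a formal charge.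

What happens along the chain? The hydroxyl group of O7 passes from C2 to C3. C3-C6 drops to a single bond, and C6-C2 rises to a double bond. At the saddle point, the reacting atoms C3, C6, C2 and O7 form a ring of four atoms.

What is new in the product? It is an isomer of the reactant, `C/[C:6](=[CH:2]\O)[CH:3](C)[OH:7]`, and it is both an enol and a secondary alcohol. C3 now bears the hydroxyl group of O7, and C2 bears a single hydroxyl group on the new double bond to C6.

Barriers from the minimum at the reactant end of the path, in electronic energy, in the gas phase, on geometries optimised at B3LYP-D3(BJ)/def2-SVP. From B3LYP-D3(BJ)/def2-SVP to ωB97M-V/def2-TZVP this step's barrier goes from 65.6 kcal/mol to 66.0 kcal/mol: by +0.4 kcal/mol. In its class, 302 steps computed alike, the same change comes to +0.7 kcal/mol in the median and to between -1.5 kcal/mol and +4.4 kcal/mol in eight of ten: this step lies inside that span. The class moves by +0.7 kcal/mol in the median, by less than its allowance; on a single step the median may help or not; the barrier at ωB97M-V/def2-TZVP of a next step computed alike is estimated by its barrier at B3LYP-D3(BJ)/def2-SVP with the class's median added, give or take 3.7 kcal/mol: of the steps counted, eight of ten or more bear that out. Left as it stands, this step's 65.6 kcal/mol at B3LYP-D3(BJ)/def2-SVP lies 0.4 kcal/mol from its barrier at ωB97M-V/def2-TZVP; the class's median added gives a sum of 66.3 kcal/mol, 0.3 kcal/mol away: within the allowance. This step is one of the 302 steps counted.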